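`FC(F)(F)c1ccc(-[c:2]2[n:9][n:8][cH:10][n:7][n:1]2)cc1.CO[C:5]#[CH:4]`

The groups at the reacting atoms can be read straight off the drawing: C2 of the nitrogen ring carries an aryl group, C10 across the ring carries a hydrogen, C5 of the alkyne carries a methoxy group through its oxygen, and C4 at the alkyne's end carries a hydrogen. The step as drawn is `FC(F)(F)c1ccc(-[c:2]2[n:9][n:8][cH:10][n:7][n:1]2)cc1.CO[C:5]#[CH:4]>>CO[C:5]1=[CH:4][C@@:2]2(c3ccc(C(F)(F)F)cc3)[N:9]=[N:8][C@@H:10]1[N:7]=[N:1]2`. As drawn, from left to right, this step is a Diels-Alder reaction of an azine with an alkyne.

The azine is `FC(F)(F)c1ccc(-[c:2]2[n:9][n:8][cH:10][n:7][n:1]2)cc1`, a six-membered ring of four nitrogens and two carbons, joined by one carbon-carbon bond to a benzene ring that has a trifluoromethyl group at the para position. Round the ring from C2 the atoms run N9, N8, C10, N7, N1, with a pair of nitrogens on each side between the two carbons. The alkyne is `[CH:4]#[C:5]OC`, methoxyacetylene, with a triple bond between C4 and C5. The product is `CO[C:5]1=[CH:4][C@:2]2(c3ccc(C(F)(F)F)cc3)[N:1]=[N:7][C@H:10]1[N:8]=[N:9]2`, one molecule holding every atom of both reactants. On the product side two new carbon-carbon bonds stand: C2-C4 and C10-C5. No bond is gone. C2 and C10 are bridgeheads in the product, linked by three two-atom bridges: C4 and C5, N9 and N8, N1 and N7. C4-C5 is drawn double there. N9-N8 and N1-N7 are drawn double as well, and the four bonds from the bridgeheads to nitrogen, C2-N1, C2-N9, N7-C10 and N8-C10, are drawn single. The methoxy-bearing C5 is bonded to the hydrogen-bearing bridgehead C10, and C4, with its hydrogen, is bonded to the aryl-bearing bridgehead C2.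

Electronic energies in the gas phase are used throughout; each reaction energy is taken between the separate, relaxed molecules of the two sides; the two levels differ in how the energy is computed, not in the structures: the geometries are those of B3LYP-D3(BJ)/def2-SVP. This step's reaction energy reads -44.0 kcal/mol at B3LYP-D3(BJ)/def2-SVP and -40.3 kcal/mol at B3LYP-D3(BJ)/def2-TZVP; that is a shift of +3.7 kcal/mol. Among the 182 steps counted for this class, the shift has its median at +5.2 kcal/mol; +4.1 kcal/mol to +6.1 kcal/mol holds eight of ten; this step is among those counted and lies under that span. Given a further step of the class, add 5.2 kcal/mol to the value at B3LYP-D3(BJ)/def2-SVP, and the result estimates that step's reaction energy at B3LYP-D3(BJ)/def2-TZVP, with a margin of 1.1 kcal/mol, that span's farthest reach from its median; it is the shift's spread that the margin measures: how near either level comes to the true value is another matter. This step by the rule: -44.0 kcal/mol plus 5.2 kcal/mol comes to -38.8 kcal/mol, against -40.3 kcal/mol at B3LYP-D3(BJ)/def2-TZVP; the two values lie 1.5 kcal/mol apart, outside the margin; if the 5.2 kcal/mol is left out, the gap comes to 3.7 kcal/mol.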